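`CC[CH2:7][NH:2][CH:1]=[O:5]`

In the drawn reactant, a formamide, a propyl chain is attached to N2 through its methylene carbon C7, N2 also carries one hydrogen, and C1 carries one hydrogen and a double bond to O5: `CC[CH2:7][NH:2][CH:1]=[O:5]>>[H]/[N:2]=[CH:1]/[O:5][CH2:7]CC`. This step is classed by the bonds that change in it: a carbon-oxygen bond forms, a carbon-nitrogen bond breaks, a carbon-nitrogen single bond becomes a double bond and a carbon-oxygen double bond becomes a single bond; the other members are steps that start from one molecule, taken from two public data sets and computed anew, that share this pattern. Of a structure only the changing bonds, and which of them have an atom in common, decide on membership; 10 non-hydrogen atoms is the largest member's size. The four reacting atoms lie in an open chain in the reactant, with C7 bound to N2, N2 to C1 and C1 to O5, and O5 bears nothing beyond C1. C7 carries two hydrogens and the ethyl remainder of the propyl chain, while N2 is bound to two carbons, C1 and C7. Reactant and product are isomers, each with four carbons, one nitrogen and one oxygen. C7 is the carbon that changes partner: C7-N2 breaks and C7-O5 forms. N2-C1 rises to a double bond and C1-O5 drops to a single bond. At the saddle point C7, N2, C1 and O5 make up a ring of four atoms. The product is a propyl imidate: O5 now links C1 to the propyl chain, and N2, with its one hydrogen, is a terminal imine nitrogen. The geometries come from B3LYP-D3(BJ)/def2-SVP; the barriers, electronic energies in the gas phase, count from the minimum at the reactant end of the path. This step's barrier is 71.5 kcal/mol at B3LYP/def2-SVP and 70.8 kcal/mol at B3LYP-D3(BJ)/def2-SVP: it moves by -0.7 kcal/mol. In its class, 122 steps computed alike, the same change comes to +0.3 kcal/mol in the median and to between -0.5 kcal/mol and +1.0 kcal/mol in eight of ten: this step lies under the lower end of that span. A small median move, +0.3 kcal/mol: the allowance is what to mind; the barrier at B3LYP-D3(BJ)/def2-SVP of a next step computed alike is estimated by its barrier at B3LYP/def2-SVP with the class's median added, give or take 0.8 kcal/mol: the sum lay that near in eight of ten or more of the steps counted. This step itself: 71.5 kcal/mol at B3LYP/def2-SVP against 70.8 kcal/mol at B3LYP-D3(BJ)/def2-SVP, 0.7 kcal/mol apart; with the median added 71.8 kcal/mol, 1.0 kcal/mol apart: outside the allowance; for this one step adding the median widens the miss. The 122 steps counted include this step.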